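Start with the groups on the reacting atoms in `O=[C:8]=[C:3](F)F.CC[C:1]#[C:2]Cl>>CC[C:1]1=[C:2](Cl)[C:3](F)(F)[C:8]1=O`. Partner A is `O=[C:8]=[C:3](F)F`, which bears C3 and C8, and partner B is `CC[C:1]#[C:2]Cl`, which bears C1 and C2. In partner A, C3 carries two fluorine atoms and C8 carries the carbonyl oxygen. In partner B, C1 carries an ethyl group and C2 carries a chlorine atom, and those two carbons share the triple bond.

As drawn, from left to right, this step is a [2+2] cycloaddition of a ketene with an alkyne to a cyclobutenone.

What has to happen to the bonds? Two new bonds form, C3-C2 and C8-C1. C3-C8 drops to a single bond, and C1-C2, a triple bond as drawn, is a double bond in the product. The product holds a four-membered ring. So here are your open questions. Do the two new bonds move at one pace, or does one run ahead? Which partner gives electrons? What does the step cost, and where does it end?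

Charges are IAO charges and bond orders are Wiberg bond orders in the IAO basis, at B3LYP-D3(BJ)/def2-SVP. Now go to the transition state. How long are the new bonds there? The optimised structure has C3-C2 at 2.84 Å and C8-C1 at 1.95 Å at the transition state. And how far has each one come? In the calculation, the bond order of C3-C2 at the transition state, 0.07, is smaller than that of C8-C1, 0.36. On average the two forming bonds stand at 21% of their change in bond order at the transition state. Where does that place the saddle point? The transition state is early. As for the sequence, along the path C8-C1 changes before C3-C2. What is the shape of the route? The path runs in two stages through a single transition state, with no minimum between them.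

Which way do the electrons go? Look at the charge transfer: partner B has given up 0.23 e of charge at the transition state. The orbitals come next, and then the energies. Here the level is M06-2X/def2-TZVP//B3LYP-D3(BJ)/def2-SVP in the gas phase, energies are told in electronic energy with zero-point energy and a barrier is measured from the complex of the two partners, save where something else is named. The gap from the HOMO of partner B to the LUMO of partner A at B3LYP-D3(BJ)/def2-SVP, 4.2 eV, is smaller than the gap from the HOMO of partner A to the LUMO of partner B at B3LYP-D3(BJ)/def2-SVP, 7.6 eV.

What does it cost to bend each partner into shape? The electronic distortion energy of partner B at B3LYP-D3(BJ)/def2-SVP in the gas phase, 4.2 kcal/mol, is smaller than that of partner A, 14.3 kcal/mol. Set those costs beside the attraction of the bent partners, and the 14.3 kcal/mol of electronic energy to distort partner A, the 4.2 kcal/mol of electronic energy to distort partner B and the electronic interaction energy of -15.7 kcal/mol between them add up to the barrier of 2.8 kcal/mol in electronic energy above the separated molecules at B3LYP-D3(BJ)/def2-SVP in the gas phase. How high is the climb? The calculation gives a barrier of 10.1 kcal/mol in electronic energy with zero-point energy above the complex of the two partners at M06-2X/def2-TZVP//B3LYP-D3(BJ)/def2-SVP in the gas phase. And where does the step end? It ends with a -69.7 kcal/mol reaction energy in electronic energy with zero-point energy between the minima at the two ends of the path at M06-2X/def2-TZVP//B3LYP-D3(BJ)/def2-SVP in the gas phase.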